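The methoxymethyl member: `CN(C)C(=O)[CH:4]=[N+:6]=[N-:1].COC[C:9]#[CH:5]>>COC[C:9]1=[CH:5][C@H:4](C(=O)N(C)C)[N:6]=[N:1]1`

The cyclopropyl member: `CN(C)C(=O)[CH:4]=[N+:6]=[N-:1].C1CC1[C:9]#[CH:5]>>CN(C)C(=O)[C@H:4]1[N:6]=[N:1][C:9](C2CC2)=[CH:5]1`

The pair shown is made of two reactions of a single class: from left to right as drawn, a 1,3-dipolar cycloaddition of a diazo compound to an alkyne each time.

One group separates the two drawings: the methoxymethyl member has a methoxymethyl group on C9 where the cyclopropyl member has a cyclopropyl group. On the left-hand side of each reaction stand two separate molecules: the diazo compound, with its dimethylamide group on C4 and the atoms N6 and N1 at the diazo end, and an alkyne, whose C5 carries a hydrogen and is triple-bonded to C9. On the right-hand side of each stands one molecule with a ring of five atoms: C9, C5, C4, N6 and N1. That right-hand side has two bonds that the left-hand side lacks, C4-C5 and N1-C9. No link between two atoms is gone. C4-N6 drops to a single bond, and C5-C9, a triple bond on the left, is a double bond on the right. The left-hand N6 carries a positive formal charge and N1 a negative one; the right-hand side shows neither. The changed group sits directly on C9 on both sides, on an atom whose bonds change: on the left at one end of the triple bond, on the right on a ring carbon joined to N1 and C5.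

For both members the reaction energy is taken between the separate, relaxed molecules of the two sides, right-hand side less left-hand side; at neither level is a structure relaxed again: reactants and products stand as optimised at B3LYP-D3(BJ)/def2-SVP; the four reaction energies are electronic energies, computed for the gas phase; lower means further towards the negative; at 1.0 kcal/mol or less apart, two reaction energies are too close to call.

The methoxymethyl member's reaction energy at B3LYP/def2-SVP amounts to -44.6 kcal/mol, the cyclopropyl member's to -42.7 kcal/mol; the methoxymethyl member's reaction energy is the lower of the two, by 1.9 kcal/mol.

For the reaction energy at B3LYP-D3(BJ)/def2-SVP the calculation returns -51.4 kcal/mol for the methoxymethyl member and -49.3 kcal/mol for the cyclopropyl member; the two differ by 2.1 kcal/mol, with the methoxymethyl member the lower.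

On paper, the cyclopropyl member's reaction forwards and the methoxymethyl member's backwards add up to an exchange, whose energy is the cyclopropyl member's reaction energy less the methoxymethyl member's.

On going from B3LYP/def2-SVP to B3LYP-D3(BJ)/def2-SVP the reaction energy of the methoxymethyl member shifts by -6.8 kcal/mol, the one of the cyclopropyl member by -6.6 kcal/mol; the difference was +1.9 kcal/mol and becomes +2.1 kcal/mol: a change of 0.2 kcal/mol.

In this class, where 329 pairs of 315 reactions are counted, one reaction energy shifts by 6.8 kcal/mol and a pair's difference by 0.7 kcal/mol (median sizes); in eight pairs out of ten the difference changes by 1.7 kcal/mol at most; a lower member can be named at B3LYP/def2-SVP in 241 pairs: at B3LYP-D3(BJ)/def2-SVP the same member is lower in 218, the other in 5, and the call is too close in 18; that count includes this pair.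

Looking ahead to the next pair of this class, estimate the difference at B3LYP-D3(BJ)/def2-SVP by the one at B3LYP/def2-SVP; eight times out of ten the two lie within 1.7 kcal/mol; in 218 of the 241 ranked pairs the lower member stays the same; one reaction energy alone shifts by 6.8 kcal/mol in the median, at least double the 0.7 kcal/mol of a difference; the 1.7 kcal/mol reflects how the differences scatter, not how accurate either level is.

Held against that rule, this pair's difference changes by 0.2 kcal/mol, within the rule's 1.7 kcal/mol; the methoxymethyl member stays the lower member, at B3LYP/def2-SVP and at B3LYP-D3(BJ)/def2-SVP.

How often such an estimate holds was counted on some computed cases of the class; for further cases it may hold less often.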